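Notes to self on this cycloaddition, starting from the drawings. The diene is `C=C(C)/C=C/C`, labelled `C[C:9](=[CH2:8])/[CH:7]=[CH:3]/C`. C9 carries a methyl group, C3 carries another methyl group, C8 is a plain methylene end and C7 bears only hydrogen. The partner is `C=CC=O`, labelled `O=C[CH:6]=[CH2:4]`. Here C6 bears the aldehyde group and C4 is the methylene end. Two bonds form: C8-C6 forms and C3-C4 forms. C8-C9 drops to a single bond, C7-C3 drops to a single bond, C6-C4 drops to a single bond, and C9-C7 rises to a double bond. The product `CC1=C[C@H](C)C[C@@H](C=O)C1` is a six-membered carbon ring that keeps one double bond. The saddle point treated here is the exo one, with the aldehyde carbonyl group s-cis to the C6-C4 double bond, and its reacting atoms form a ring of six.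

Before any number, the estimate from structure alone. The forecaster reasoned that a hydrocarbon diene with a small unsaturated aldehyde should give a middling climb. It reasoned that the methyl group on C3 would add some cost and, mistakenly, that this group would keep the diene reluctant to adopt its reactive shape; on this E double bond the methyl group points outward and does not hinder that shape. For the reaction energy, the forecaster argued that trading two pi bonds for two sigma bonds should release a lot of energy. It thought that the remaining trisubstituted ring double bond would help, and that losing the conjugation of the aldehyde partner would take some of the release back.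

Convention for everything below: barriers are counted from the separated molecules; unless something else is named they are given in electronic energy, in the gas phase, at ωB97M-V/def2-TZVP//B3LYP-D3(BJ)/def2-SVP. In that convention the exo saddle point has an 18.7 kcal/mol barrier in electronic energy above the separated molecules at ωB97M-V/def2-TZVP//B3LYP-D3(BJ)/def2-SVP in the gas phase. The blind forecast of 18.0 kcal/mol for the barrier in electronic energy above the separated molecules at ωB97M-V/def2-TZVP//B3LYP-D3(BJ)/def2-SVP in the gas phase was 0.7 kcal/mol too low, which counts as a hit. For the energy of the whole step, the blind forecast of -40.0 kcal/mol for the reaction energy in electronic energy between the separate, relaxed molecules of the two sides at ωB97M-V/def2-TZVP//B3LYP-D3(BJ)/def2-SVP in the gas phase was 4.5 kcal/mol too high.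

Now the question of where the count starts. Taking the other zero, I get a 19.0 kcal/mol barrier in electronic energy above the complex of the two partners at ωB97M-V/def2-TZVP//B3LYP-D3(BJ)/def2-SVP in the gas phase. At the level of the geometry, counted from the complex of the two partners the barrier in electronic energy at B3LYP-D3(BJ)/def2-SVP in the gas phase is 2.1 kcal/mol higher than counted from the separated molecules. Keep basis-set superposition in mind: with a double-zeta basis, partners that sit close use each other's basis functions, so the complex and the saddle point both come out a few kcal/mol too low relative to the separated molecules.

Next, the same geometries at other levels: with the saddle point and the minima on both sides kept as optimised at B3LYP-D3(BJ)/def2-SVP, the barrier in electronic energy above the separated molecules in the gas phase comes to 11.7 kcal/mol at B3LYP-D3(BJ)/def2-SVP, 15.5 kcal/mol at B3LYP-D3(BJ)/def2-TZVP, 9.6 kcal/mol at PBE0-D3(BJ)/def2-SVP, 19.2 kcal/mol at ωB97X-D/def2-TZVP and 18.7 kcal/mol at ωB97M-V/def2-TZVP. Against the geometry's own level, in electronic energy in the gas phase, the change from B3LYP-D3(BJ)/def2-SVP to B3LYP-D3(BJ)/def2-TZVP//B3LYP-D3(BJ)/def2-SVP raises the barrier, counted from the separated molecules, by 3.8 kcal/mol. With the other functional in the same basis, in electronic energy in the gas phase, the change from B3LYP-D3(BJ)/def2-SVP to PBE0-D3(BJ)/def2-SVP//B3LYP-D3(BJ)/def2-SVP lowers the barrier, counted from the separated molecules, by 2.1 kcal/mol. For the range-separated one, in electronic energy in the gas phase, the change from B3LYP-D3(BJ)/def2-SVP to ωB97X-D/def2-TZVP//B3LYP-D3(BJ)/def2-SVP raises the barrier, counted from the separated molecules, by 7.5 kcal/mol.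

The media come at the end. Going from the gas phase to a conductor-like polarizable continuum model of toluene at B3LYP-D3(BJ)/def2-SVP, in electronic energy, moves the barrier, counted from the separated molecules, by 0.4 kcal/mol, which counts as about the same. Going from the gas phase to a conductor-like polarizable continuum model of acetonitrile at B3LYP-D3(BJ)/def2-SVP, in electronic energy, moves the barrier, counted from the separated molecules, by 0.8 kcal/mol, which counts as about the same.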